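Here is the reaction on the board today: `O=C(C(F)(F)F)[C:7]1=[CH:6][CH2:8][CH2:11][CH:5]=[CH:12]1.N#C/[CH:2]=[CH:9]\C#N>>O=C(C(F)(F)F)[c:7]1[cH:6][cH:8][cH:11][cH:5][cH:12]1.N#C[CH2:2][CH2:9]C#N`. The step drawn here, read from left to right, is a transfer of two hydrogens from a dihydroarene to an alkene, drawn as one step. Two bonds have to be made, H8-C2 and H11-C9, and two have to be broken, H8-C8 and C11-H11. Where do those two hydrogens start? On the left you have a six-membered ring of carbons, with C7, C6, C8, C11, C5 and C12 in that order around it. C8 and C11 are its two saturated carbons. They are neighbours in the ring, and each carries two hydrogens: H8 is one of the pair on C8, H11 one of the pair on C11. The other four ring atoms carry the two double bonds of the ring, C7-C6 and C5-C12, and C7 is joined to C12 by a single bond. What sits on those four atoms? C6, C5 and C12 each bear one hydrogen. C7 bears the one substituent of the ring, a carbonyl group whose carbon also carries a trifluoromethyl group. Where do the hydrogens go? The partner is a cis alkene with a double bond between C2 and C9, and each of these two carbons bears one hydrogen and one cyano group. H8 goes to C2, and H11 goes to C9. What is new on the right? The ring is now a benzene ring, with C8 and C11 keeping one hydrogen each and C7 keeping its carbonyl substituent. C2-C9 drops to a single bond, and C2 and C9 each now bear two hydrogens and a cyano group.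

Gas phase, electronic energies, barriers from the separated molecules; the geometries come from B3LYP-D3(BJ)/def2-SVP. This step's barrier is 20.4 kcal/mol at B3LYP-D3(BJ)/def2-SVP and 31.7 kcal/mol at ωB97M-V/def2-TZVP: it moves by +11.3 kcal/mol. The 32 steps of its class computed alike show +11.4 kcal/mol in the median for that change, eight of ten between +10.8 kcal/mol and +11.9 kcal/mol: this step lies inside that span. A next step of this class computed alike: its barrier at B3LYP-D3(BJ)/def2-SVP plus the class's median, give or take 0.6 kcal/mol, is what to expect at ωB97M-V/def2-TZVP: it held in eight of ten or more of these steps. On this step itself 20.4 kcal/mol with the median added gives 31.8 kcal/mol, 0.1 kcal/mol from the 31.7 kcal/mol at ωB97M-V/def2-TZVP: within that allowance; taken as it is, the barrier at B3LYP-D3(BJ)/def2-SVP misses that at ωB97M-V/def2-TZVP by 11.3 kcal/mol; this step is one of the 32 steps counted.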